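The problem as it is set: the hydrazine-substituted aldehyde `NNCC=O` falls apart in a single step into three small molecules, `[CH:5](=[O:4])[CH2:8][NH:7][NH2:1]>>[O+:4]#[C-:5].[NH:7]=[CH2:8].[NH3:1]`. How high is the barrier, and how long are the four forming and breaking bonds N1-H5, C5-H5, N7-N1 and C8-C5 at the transition state? For the convention, the level is B3LYP-D3/TZVP in the gas phase and the energies are given in electronic energy, unless something else is named; a barrier is counted from the reactant as the data set optimised it on its own. The RGD1 data set gives the energies, at B3LYP-D3/TZVP; ours, on the set's geometries, are the bond orders and charges, at B3LYP-D3(BJ)/def2-SVP; the set assigned the saddle point to this reaction with a trained classifier, and it reports no path followed from it at a DFT level.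

Begin with the drawn structures. In the reactant the aldehyde carbon C5 carries the oxygen O4, the hydrogen H5 and the methylene carbon C8. C8 is bonded to N7, and N7 to the terminal amino nitrogen N1. In the products C5 and O4, now joined by a triple bond, stand alone as carbon monoxide, C8 and N7 are joined by a double bond in the imine, and N1 carries the former H5 as part of ammonia. Reading the bonds one by one: N1-H5 forms. C5-H5 breaks. N7-N1 breaks. C8-C5 breaks. The atoms H5, C5, C8, N7 and N1 close a ring of five at the saddle point, so the hydrogen is handed round within one molecule.

How high should the climb be? The forecaster reasoned that four bonds would have to reorganise at once in a small ring. It thought that the hydrogen would have to shift at an awkward angle. The forecaster argued that pushing out carbon monoxide should be costly, since the carbonyl carbon would have to give up both of its substituents. It reasoned that the weak nitrogen-nitrogen bond and the strong multiple bonds of the products should help only in part, and that nothing in the molecule would stabilise the developing fragments. A high barrier was therefore expected.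

For this case the calculation gives a barrier of 62.5 kcal/mol in electronic energy at B3LYP-D3/TZVP in the gas phase (above the reactant as the data set optimised it on its own). On the height of the barrier: the blind forecast of 60.0 kcal/mol for the barrier in electronic energy at B3LYP-D3/TZVP in the gas phase (above the reactant as the data set optimised it on its own) was 2.5 kcal/mol too low. The balance between the two sides comes out as a -6.3 kcal/mol reaction energy in electronic energy at B3LYP-D3/TZVP in the gas phase (between the molecules of the two sides, each as the data set optimised it on its own). For the way back, putting three molecules together again, the calculation gives a reverse barrier of 68.8 kcal/mol in electronic energy at B3LYP-D3/TZVP in the gas phase (above the separate products, each as the data set optimised it on its own).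

What does the saddle point look like? The forecaster pictured the carbon-carbon bond as well stretched but not fully broken, since it thought that carbon monoxide would depart as the hydrogen moves. It expected the new bond from nitrogen to hydrogen to be moderately advanced.

The calculated geometry shows 1.38 Å for N1-H5 and 1.29 Å for C5-H5 and 2.19 Å for N7-N1 and 1.71 Å for C8-C5 at the transition state. On the hydrogen's new bond: the forecast of 1.30 Å for N1-H5 was 0.08 Å too short, which counts as a hit. On the carbon-carbon bond: the forecast of 2.10 Å for C8-C5 was 0.39 Å too long.

How far has each bond changed at this one picture? A word on terms: by bond order is meant the Wiberg bond order in the IAO basis, by charge the IAO charge, at B3LYP-D3(BJ)/def2-SVP on the data set's geometries. For the hydrogen transfer, N1-H5 has made 41% of its change in bond order at the transition state, and C5-H5 has made 39% of its change in bond order. For the two bonds of the skeleton, N7-N1 has made 46% of its change in bond order, and C8-C5 has made 28% of its change in bond order. Among the breaking bonds, the bond order of C8-C5 at the transition state, 0.69, is larger than that of N7-N1, 0.54. Over the set, on average the four forming and breaking bonds stand at 39% of their change in bond order at the transition state, and this is an early transition state. The calculation also gives a synchronicity of 0.91 at the transition state.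

In short: a barrier of 62.5 kcal/mol in electronic energy at B3LYP-D3/TZVP in the gas phase (above the reactant as the data set optimised it on its own); N1-H5 at 1.38 Å and C5-H5 at 1.29 Å and N7-N1 at 2.19 Å and C8-C5 at 1.71 Å at the transition state.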